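What stands on the reacting atoms? Both reactions use the same diene, `[CH2:1]=[CH:3][C:2](=[CH2:8])S(C)(=O)=O`, a four-carbon chain C8, C2, C3, C1 with a methylsulfonyl group on the inner carbon C2. The partners are the aldehydes `[O:4]=[CH:7]Cc1ccco1` and `CCOC[CH:7]=[O:4]`. In each, the carbonyl carbon C7 bears one hydrogen and one methylene group, and O4 is the carbonyl oxygen.

Where does the change sit? It sits on that methylene carbon next to C7, which holds the 2-furyl ring in one member and the ethoxy group in the other. The methylene carbon is no reacting atom, and neither varied group is bonded to a reacting atom.

What happens to the reacting atoms? For the 2-furyl member the reaction as drawn is `CS(=O)(=O)[C:2]([CH:3]=[CH2:1])=[CH2:8].c1coc(C[CH:7]=[O:4])c1>>CS(=O)(=O)[C:2]1=[CH:3][CH2:1][O:4][C@H:7](Cc2ccco2)[CH2:8]1`. Two bonds form, C8-C7 and C1-O4, so a ring of six atoms closes. In the drawn product C2-C3 rises to a double bond, while C8-C2, C3-C1 and C7-O4 each drop to a single bond. The ethoxy member makes the same changes on the same labels.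

What should a group in that position do to the barrier? The forecaster reasoned that neither group would change the character of C7 and O4 much, with neither conjugated to the carbonyl. The ethoxy oxygen was expected to exert a weak and remote inductive pull on the carbonyl. The flat furan ring should make an attractive contact with the diene and the sulfonyl group through dispersion and weak electrostatics. The forecaster concluded that the 2-furyl member would have the lower barrier, and it guessed a figure for the gap.

Here the level is ωB97M-V/def2-TZVP//B3LYP-D3(BJ)/def2-SVP in the gas phase, energies are told in electronic energy and a barrier is measured from the separated molecules, save where something else is named. The blind forecast that the 2-furyl member would have the lower barrier does not hold: the barrier in electronic energy above the separated molecules at ωB97M-V/def2-TZVP//B3LYP-D3(BJ)/def2-SVP in the gas phase for the ethoxy member, 20.1 kcal/mol, is lower than that for the 2-furyl member, 21.8 kcal/mol. On the size of the gap, the blind forecast of 1.2 kcal/mol for the gap by which the 2-furyl member would lie below the other, both barriers taken in electronic energy above the separated molecules at ωB97M-V/def2-TZVP//B3LYP-D3(BJ)/def2-SVP in the gas phase, came out 2.9 kcal/mol too large. The barrier in electronic energy above the separated molecules at ωB97M-V/def2-TZVP//B3LYP-D3(BJ)/def2-SVP in the gas phase of the ethoxy member lies 1.7 kcal/mol below that of the 2-furyl member.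

What do the two transition states look like? Each is endo, with the reacting atoms in a ring of six atoms. The two forming bonds are the place to start: C8-C7 at the carbon next to the varied methylene group, and C1-O4 at the other end of the diene. Bond orders are Wiberg bond orders in the IAO basis, at B3LYP-D3(BJ)/def2-SVP. On how far these bonds have come, the two members are about the same in the mean share of their change in bond order that the two forming bonds have made, the share of its change in bond order that C8-C7 has made, the share of its change in bond order that C1-O4 has made and the synchronicity, all at the transition state. As for the place of each saddle point on the path, the transition state is central in both members.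

Where does the step end? Each product keeps its varied group on the methylene carbon attached to C7. The reaction energy in electronic energy between the separate, relaxed molecules of the two sides at ωB97M-V/def2-TZVP//B3LYP-D3(BJ)/def2-SVP in the gas phase for the 2-furyl member, -32.8 kcal/mol, is lower than that for the ethoxy member, -31.7 kcal/mol.

How far does the effect hang on the method? The barrier in electronic energy above the separated molecules at B3LYP-D3(BJ)/def2-SVP in the gas phase for the 2-furyl member, 14.4 kcal/mol, is higher than that for the ethoxy member, 11.2 kcal/mol.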